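Which bonds does the step `CC(C)Cc1cc[c:6]([C:5](=O)[N:9]=[N+:3]=[N-:2])cc1>>CC(C)Cc1cc[c:6]([N:9]=[C:5]=O)cc1.[N:3]#[N:2]` make and break, between which labelled atoms, and what stands at those atoms on each side? The step drawn here, read from left to right, is a Curtius rearrangement.

C6-N9 is the one new bond, while C6-C5 and N9-N3 are the two that break. The reactant, `CC(C)Cc1cc[c:6]([C:5](=O)[N:9]=[N+:3]=[N-:2])cc1`, is an acyl azide: a benzene ring with an isobutyl group para to C6, and on C6 the carbonyl carbon C5. C5 holds its oxygen by a double bond and N9 by a single bond. N9 begins the azide chain of three nitrogens, N9, N3 and N2, in which N9-N3 and N3-N2 are drawn as double bonds, with a formal positive charge on N3 and a formal negative charge on N2.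

The product side holds two separate molecules. One is the isocyanate `CC(C)Cc1cc[c:6]([N:9]=[C:5]=O)cc1`. In it, the ring carbon C6 has passed from C5 to N9, and N9 has C6 and C5 as its two neighbours. C5-N9 rises to a double bond, and C5 now stands between two double bonds, one to N9 and one to its oxygen. The other molecule is dinitrogen, `[N:3]#[N:2]`, built from N3 and N2 alone. N3-N2 rises to a triple bond, and neither nitrogen carries a formal charge.

Electronic energies in the gas phase are used throughout; one set of geometries, optimised at B3LYP-D3(BJ)/def2-SVP, serves both levels; each reaction energy is taken between the separate, relaxed molecules of the two sides. The reaction energy of this step is -43.4 kcal/mol at B3LYP-D3(BJ)/def2-SVP, -47.9 kcal/mol at B3LYP-D3(BJ)/def2-TZVP; that is a shift of -4.5 kcal/mol. Among the 224 steps counted for this class, shifts run from -5.4 kcal/mol to -4.5 kcal/mol in eight cases of ten, with a median of -4.8 kcal/mol; this step is among those counted and lies at the upper end of that span. For a further step of this class, take 4.8 kcal/mol off its reaction energy at B3LYP-D3(BJ)/def2-SVP to estimate the one at B3LYP-D3(BJ)/def2-TZVP, usually to within 0.6 kcal/mol (how far that span reaches from its median); what the margin covers is the shift's spread among the counted steps, not the error of either level. Worked on this step, -43.4 kcal/mol less 4.8 kcal/mol makes -48.2 kcal/mol; the value computed at B3LYP-D3(BJ)/def2-TZVP is -47.9 kcal/mol; the difference, 0.3 kcal/mol, is inside the margin.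

How often such an estimate holds was counted on some computed cases of the class; for further cases it may hold less often.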